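`CC(C)(C)[n:6]1[n:1][n:8][c:2](C(F)(F)F)[n:7]1`

A tert-butyl group stands on N6 and a trifluoromethyl group on C2 in the reaction as drawn, `CC(C)(C)[n:6]1[n:1][n:8][c:2](C(F)(F)F)[n:7]1>>CC(C)(C)[N-:6][N+:7]#[C:2]C(F)(F)F.[N:1]#[N:8]`. As drawn, from left to right, this step is a loss of dinitrogen from a 2-substituted tetrazole to a nitrile imine.

What is the reactant made of? The reactant `CC(C)(C)[n:6]1[n:1][n:8][c:2](C(F)(F)F)[n:7]1` has a ring of five atoms, four nitrogens and one carbon, in the sequence N6, N1, N8, C2, N7. N6 and C2 are the two ring atoms with a substituent; N1, N8 and N7 bear none.

Which bonds break? Two do: C2-N8 and N6-N1. N1 and N8 are ring neighbours, and each of them loses its other ring bond, so the ring opens and this pair leaves as one unit.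

What is new in the products? N1 and N8 make up `N#N`, with a triple bond between them. In `CC(C)(C)[N-:6][N+:7]#[C:2]C(F)(F)F` the ring is gone and an open chain remains: C2-N7 is drawn as a triple bond, N7 bears a formal positive charge and N6 a formal negative charge.

On geometries from B3LYP-D3(BJ)/def2-SVP throughout: electronic energies in the gas phase, with barriers from the reactant at its lowest located minimum. +0.3 kcal/mol: by so much this step's barrier moves from B3LYP/def2-SVP, 44.5 kcal/mol, to B3LYP-D3(BJ)/def2-SVP, 44.8 kcal/mol. The median move among 274 steps of its class computed alike is -0.1 kcal/mol; eight of ten of those steps lie between -0.5 kcal/mol and +0.3 kcal/mol: this step lies at the upper edge of that span. At -0.1 kcal/mol the class's median move adds little, so the allowance matters most; take what B3LYP/def2-SVP gives for the barrier of a next step computed alike, add the class's median, and the result estimates the B3LYP-D3(BJ)/def2-SVP barrier within an allowance of 0.4 kcal/mol: no fewer than eight of ten counted steps lay within the allowance. With no median added, this step's two barriers, 44.5 kcal/mol and 44.8 kcal/mol, are 0.3 kcal/mol apart; the sum with the median is 44.4 kcal/mol, 0.4 kcal/mol the distance left: within the allowance; for this one step adding the median widens the miss. This step is one of the 274 steps counted.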